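How high is the barrier in `Cl/[CH:2]=[CH:8]/[CH:7]=[O:9].CO[C:4](OC)=[CH2:3]>>CO[C:4]1(OC)[O:9][CH:7]=[CH:8][C@@H:2](Cl)[CH2:3]1`, and what does its transition state look like?

The forecaster reasoned that the two methoxy groups would push electron density onto C3, the methylene end. As drawn, from left to right, this step is a hetero-Diels-Alder reaction of a heterodiene with an alkene. Partner A is `[O:9]=[CH:7]/[CH:8]=[CH:2]/Cl`, which bears C2, C7, C8 and O9, and partner B is `[CH2:3]=[C:4](OC)OC`, which bears C3 and C4. C2 bears the chlorine and is joined by a double bond to C8, C7 carries the carbonyl oxygen O9, and C4 bears both methoxy groups. The two bonds that form are C2-C3 and O9-C4. The product is drawn as a six-membered ring.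

The forecaster argued that C2 would be the electrophilic end, being beta to the carbonyl. It reasoned that bond formation would begin at C2-C3, and that O9-C4 would lag and still be long at the transition state. The forecaster pictured positive charge building at C4 and negative charge gathering on O9. It expected a C2-C3 distance typical of a developing carbon-carbon bond, and it judged that O9-C4 would be considerably longer. Both forming bonds should be long at the saddle point, the forecaster concluded. It reasoned that making two sigma bonds from pi bonds would release energy and pull the saddle point toward the reactant side. The forecaster concluded that the transition state would be early. It reasoned that the strong donor and acceptor match of the partners would hold the barrier down, and that the chlorine would lower the acceptor orbital of partner A. It expected that some stabilisation of the complex would have to be overcome.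

Now let us go to the calculation, starting with the geometry. The optimised structure has C2-C3 at 2.01 Å at the transition state. The forecast of 2.05 Å for C2-C3 is 0.04 Å longer than the calculated value and counts as a hit. Across the oxygen end, the saddle point holds O9-C4 at 2.66 Å; the forecast of 2.60 Å for O9-C4 is 0.06 Å shorter than the calculated value and counts as a hit. The product ring then has C2-C3 at 1.52 Å at the product end of the path and O9-C4 at 1.43 Å.

A yardstick comes next: bond orders are Wiberg bond orders in the IAO basis and charges are IAO charges, at B3LYP-D3(BJ)/def2-SVP. With it, the forming bonds stand with a bond order of 0.50 for C2-C3 at the transition state and a bond order of 0.08 for O9-C4. Partner A carries a bond order of 1.33 for C8-C7, a bond order of 1.35 for C2-C8 and a bond order of 1.56 for C7-O9. Partner B carries a bond order of 1.31 for C3-C4. Bond by bond, C2-C3 has covered 50% of the way to its product bond order, and O9-C4 has covered 9% of the way to its product bond order. On average the two forming bonds stand at 29% of their change in bond order. The blind forecast that the transition state would be early holds: the saddle point is early.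

Charge has also moved between the partners: partner A has taken up 0.38 e of charge at the transition state, and partner B has given up 0.38 e of charge at the transition state.

Now we can turn to the energies. The level is ωB97M-V/def2-TZVP//B3LYP-D3(BJ)/def2-SVP in the gas phase, the energies are given in enthalpy and a barrier is counted from the complex of the two partners, unless something else is named. Between the two ends of the path, the calculation gives a reaction energy of -30.3 kcal/mol at ωB97M-V/def2-TZVP//B3LYP-D3(BJ)/def2-SVP in the gas phase, in enthalpy, between the minima at the two ends of the path. The saddle point can also be taken apart into its partners: the electronic distortion energy of partner B at B3LYP-D3(BJ)/def2-SVP in the gas phase, 9.5 kcal/mol, is smaller than that of partner A, 17.2 kcal/mol. Holding the two partners at that point is an electronic interaction energy of -22.3 kcal/mol between the two distorted partners at the transition state at B3LYP-D3(BJ)/def2-SVP in the gas phase.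

That leaves the height of the climb itself: one set of structures, the saddle point and the minima on both sides as optimised at B3LYP-D3(BJ)/def2-SVP, gives a barrier in enthalpy above the complex of the two partners in the gas phase of 12.1 kcal/mol at B3LYP-D3(BJ)/def2-SVP, 14.3 kcal/mol at B3LYP-D3(BJ)/def2-TZVP, 14.7 kcal/mol at M06-2X/6-311+G(d,p), 11.9 kcal/mol at PBE0-D3(BJ)/def2-TZVP and 16.8 kcal/mol at ωB97M-V/def2-TZVP. The blind forecast of 12.0 kcal/mol for the barrier in enthalpy above the complex of the two partners at ωB97M-V/def2-TZVP//B3LYP-D3(BJ)/def2-SVP in the gas phase lies 4.8 kcal/mol under the calculated value.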